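Let's walk through this one together, and keep your eyes on the drawing: `[CH2:9]=[O+:5][O-:6].O=C1CCC[CH:2]=[C:1]1Cl>>O=C1CCC[C@H:2]2[O:6][O:5][CH2:9][C@@:1]12Cl`. What sits on the reacting atoms of the ring? C1 carries a chlorine atom and is bonded directly to the carbonyl carbon, and C2 carries one hydrogen and is bonded to a methylene of the ring. C1 and C2 are the two ends of the ring's only carbon-carbon double bond, and that double bond stands right beside the ketone carbonyl. Count the ring and you get six atoms: the carbonyl carbon, three methylenes, C2 and C1.

And the other partner? It is a chain of three heavy atoms. C9 is a methylene end, double-bonded to O5, which bears a formal positive charge, and O5 is singly bonded to O6, which bears a formal negative charge. So the chain has a carbon at one end and an oxygen at the other, and the ring offers two carbons to receive them.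

Which atom goes where? Read it from the product: C9 ends up on C1, the carbon with the chlorine, and O6 ends up on C2, the carbon with the hydrogen. What has to happen to the bonds? C9-C1 forms and O6-C2 forms, C9-O5 drops to a single bond, and C1-C2 drops to a single bond.

Now walk around the new ring in the product: C1, C9, O5, O6, C2, and back to C1. That makes five atoms, with the two oxygens bonded to each other, and this ring shares C1-C2 with the six-membered ring. C1 now has four neighbours: the chlorine, the carbonyl carbon, C2 and C9. Both formal charges of the chain are gone in the drawn product, and the ketone carbonyl stands as it did.

The shape of the transition state is endo. Energies are electronic, at B3LYP-D3(BJ)/def2-SVP; the barrier is counted from the complex of the two partners; each number in a solvent rests on single points at the gas-phase geometries and is set against the gas phase; 0.5 kcal/mol or less counts as about the same. The calculation finds a barrier of 2.5 kcal/mol in the gas phase for this step. In acetonitrile the conductor-like model raises the barrier by 0.3 kcal/mol and SMD leaves it unchanged to the tenth of a kcal/mol: both count as about the same as in the gas phase. In toluene the conductor-like model raises the barrier by 0.2 kcal/mol and SMD leaves it unchanged to the tenth of a kcal/mol: both count as about the same as in the gas phase. Between the two solvents in the conductor-like model the barrier differs by 0.1 kcal/mol, which counts as about the same. The charges are IAO charges. The labelled atoms as drawn are C9, O5 and O6 of the chain and C1 and C2 of the ring, and at them C9-C1 and O6-C2 form, and C9-O5 and C1-C2 drop to single bonds. The labelled atoms bear 0.13 e less charge, whatever its sign, at the transition state than at the reactant end of the path. Of every 100 steps computed alike whose labelled atoms bear over 0.10 e less charge, signs aside, at the transition state, acetonitrile in the conductor-like model lowers the barrier in 31, leaves it about the same in 36 and raises it in 33: this step is one of the 36 with about the same barrier; in SMD acetonitrile leaves this step's barrier about the same.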